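The question is which bonds are lost and which are new in the step `C[C:5]1=[C:8](C(=O)C(F)(F)F)[N:6](C)[C:3](=[O:4])[C:9]1=O>>C[C:5](/[C:8](C(=O)C(F)(F)F)=[N:6]/C)=[C:9]=O.[C-:3]#[O+:4]`. C8 carries a carbonyl group that bears a trifluoromethyl group, C5 carries a methyl group, N6 carries a methyl group, and C3 and C9 are both carbonyl carbons. As drawn, from left to right, this step is a loss of carbon monoxide from a pyrrole-2,3-dione to an imidoylketene. The reactant is a five-membered ring of one nitrogen and four carbons, and it carries no formal charge. Its ring atoms run N6, C3, C9, C5, C8 and back to N6, with a double bond between C5 and C8. N6 is bonded to three carbons: C3, C8 and its methyl carbon. C3 stands between N6 and C9, and O4 is its carbonyl oxygen.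

Two bonds break: N6-C3 and C3-C9. C3 and O4 make up the second product, carbon monoxide, drawn with a triple bond, a negative formal charge on C3 and a positive one on O4. The other product is an open chain with no ring and no formal charge, its backbone running C9, C5, C8, N6. No bond forms between atoms that are unbonded in the reactant. N6-C8 rises to a double bond, giving an imine with C8 as its carbon and N6 as its nitrogen. C9-C5 rises to a double bond, and C5-C8 drops to a single bond. C9 is the central carbon of the ketene unit, double-bonded to both C5 and its oxygen.

Both levels are run on one set of geometries, from B3LYP-D3(BJ)/def2-SVP; electronic energies in the gas phase are used throughout; each reaction energy is taken between the separate, relaxed molecules of the two sides. At B3LYP-D3(BJ)/def2-SVP this step's reaction energy is 42.8 kcal/mol; at B3LYP-D3(BJ)/def2-TZVP it is 32.0 kcal/mol; that is a shift of -10.8 kcal/mol. For this class (226 counted steps), the same change of level shifts the reaction energy by -9.1 kcal/mol in the median, by -9.6 kcal/mol to -8.5 kcal/mol in eight of ten; this step, one of those counted, lies under that span. On a further step of the class, take 9.1 kcal/mol off its reaction energy at B3LYP-D3(BJ)/def2-SVP to estimate the one at B3LYP-D3(BJ)/def2-TZVP; the margin is 0.6 kcal/mol, as far as that span reaches from the median; what the margin covers is the shift's spread among the counted steps, not the error of either level. Worked on this step, 42.8 kcal/mol less 9.1 kcal/mol makes 33.7 kcal/mol, where B3LYP-D3(BJ)/def2-TZVP gives 32.0 kcal/mol; the difference, 1.7 kcal/mol, is outside the margin.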